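`C[C:8](C)=[S+:2][O-:1].C[C:6]#[C:5]c1cccc(Cl)c1`

Notes to self: the ring in which the bonds change has five atoms, C8, S2, O1, C6 and C5, and the labels trace all five through the step: `C[C:8](C)=[S+:2][O-:1].C[C:6]#[C:5]c1cccc(Cl)c1>>C[C:8]1(C)[S:2][O:1][C:6](C)=[C:5]1c1cccc(Cl)c1`.

The step drawn here, read from left to right, is a 1,3-dipolar cycloaddition of a sulfine (a thiocarbonyl oxide) to an alkyne.

On the left stand two separate molecules. The sulfine is neutral overall but drawn with formal charges, a plus on S2 and a minus on O1, and C8 is double-bonded to S2. C8 carries two methyl groups, and O1 is the open end of the three-atom chain C8, S2, O1. The alkyne is an internal, unsymmetrical one with C5-C6 as its triple bond: C5 bears a benzene ring with a chlorine meta to the point of attachment, and C6 bears a methyl group. On the right stands one molecule, a five-membered ring with sulfur and oxygen as neighbours.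

Two new bonds appear on the product side. C8-C5 forms between the sulfine carbon and the aryl-bearing alkyne carbon, and O1-C6 forms between the sulfine oxygen and the methyl-bearing alkyne carbon. Of the two orientations open to an unsymmetrical alkyne, this is the one drawn. No atom pair joined on the left stands apart on the right. What goes is bond multiplicity: C8-S2 drops to a single bond, and C5-C6 drops to a double bond, which lies inside the new ring. S2 and O1 lose their formal charges.

Both reaction energies are taken between the separate, relaxed molecules of the two sides, the reactant side's energy being taken off the product side's; geometries, harmonic frequencies and energies are all computed at B3LYP-D3(BJ)/def2-SVP in the gas phase; throughout this class two molecules become one.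

The correction of this step is +4.1 kcal/mol: its reaction energy is -56.1 kcal/mol in electronic energy and -52.0 kcal/mol with zero-point energy.

Joining two molecules into one turns part of their free motion into vibrations; each vibration holds zero-point energy even at absolute zero, and the product side carries more of that energy.

For the 22,029 computed steps of whatever class in which two molecules become one, the largest with 28 non-hydrogen atoms, the median of the corrections is +4.5 kcal/mol and four in five fall between +3.4 kcal/mol and +5.6 kcal/mol; so a step of no known class is estimated by its electronic reaction energy plus 4.5 kcal/mol, with 1.1 kcal/mol as the margin. That margin comes from the classes counted, most of them cycloadditions, and holds less often outside them.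

In this class by itself 679 steps are counted: a median correction of +4.3 kcal/mol, with four in five from +3.8 kcal/mol to +4.8 kcal/mol; the step told here stands inside that range.

To estimate the reaction energy with zero-point energy of a further step of this class, add 4.3 kcal/mol to its electronic reaction energy and allow 0.5 kcal/mol, as far as that range reaches from the median; the margins told here describe the correction's spread, not the reaction energy's accuracy.

For this step the count of molecules alone leads to -51.6 kcal/mol, the calculation to -52.0 kcal/mol: a gap of 0.4 kcal/mol, inside the count's margin of 1.1 kcal/mol.

The class's rule, worked likewise: -56.1 kcal/mol plus 4.3 kcal/mol gives -51.8 kcal/mol, 0.2 kcal/mol from the computed -52.0 kcal/mol, inside the class's margin of 0.5 kcal/mol; the nearer estimate is the class's. Oxidised sulfur needs a larger basis than def2-SVP. This step's electronic reaction energy is better taken from ωB97M-V/def2-TZVP, which on the same geometries gives -47.1 kcal/mol.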